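Note to self on this carbene pair. The reaction of the 4-cyanophenyl member as drawn: `C[O:3][C:8]Cc1ccc(C#N)cc1.C[SiH3:4]>>C[O:3][C@H:8](Cc1ccc(C#N)cc1)[SiH2:4]C`. C8 is the divalent carbon: it carries the methoxy oxygen O3 and one methylene. The partner is methylsilane, `C[SiH3:4]`, with H4 on Si4. Reading across the arrow, C8-Si4 forms, C8-H4 forms and Si4-H4 breaks, and C8 ends up with four substituents. The other member starts from `C[O:3][C:8]COC(C)C`, with the same partner and the same three bonds. What differs sits on the methylene next to C8: a 4-cyanophenyl ring in one member, an isopropoxy oxygen in the other. Neither group stands on an atom that gains or loses a bond.

The forecaster reasoned that the barrier would hang on how electrophilic C8 remained. It reasoned that the cyano group would pull density from C8 through the methylene link. It expected that pull to leave C8 keener to accept H4. The isopropoxy oxygen was thought to reach back toward the vacant orbital on C8 in the complex. That contact should lower the complex more than the transition state, and that should put a penalty on the barrier. The forecaster concluded that the 4-cyanophenyl member should have the lower barrier, and that the gap should be small but clear.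

The level is ωB97M-V/def2-TZVP//B3LYP-D3(BJ)/def2-SVP in the gas phase and the energies are given in electronic energy, unless something else is named; a barrier is counted from the complex of the two partners. The blind forecast that the 4-cyanophenyl member would have the lower barrier does not hold: the barrier in electronic energy above the complex of the two partners at ωB97M-V/def2-TZVP//B3LYP-D3(BJ)/def2-SVP in the gas phase for the isopropoxy member, 2.0 kcal/mol, is lower than that for the 4-cyanophenyl member, 3.6 kcal/mol. The size of the gap: the blind forecast of 1.5 kcal/mol for the gap by which the 4-cyanophenyl member would lie below the other, both barriers taken in electronic energy above the complex of the two partners at ωB97M-V/def2-TZVP//B3LYP-D3(BJ)/def2-SVP in the gas phase, came out 3.1 kcal/mol too large. Side by side, the barrier in electronic energy above the complex of the two partners at ωB97M-V/def2-TZVP//B3LYP-D3(BJ)/def2-SVP in the gas phase of the isopropoxy member lies 1.6 kcal/mol below that of the 4-cyanophenyl member.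

Now each member's transition state, bond by bond. Both new bonds end on C8, the atom beside the methylene that carries the change. Open with the silicon end: C8-Si4 at the transition state of the isopropoxy member, 2.42 Å, is longer than that bond at the transition state of the 4-cyanophenyl member, 2.33 Å. The hydrogen end comes next, and C8-H4 at the transition state of the isopropoxy member, 2.14 Å, is longer than that bond at the transition state of the 4-cyanophenyl member, 2.04 Å. Then the breaking bond: Si4-H4 at the transition state of the 4-cyanophenyl member, 1.53 Å, and that bond at the transition state of the isopropoxy member, 1.52 Å, are about the same.

That covers the lengths. Bond orders are Wiberg bond orders in the IAO basis, at B3LYP-D3(BJ)/def2-SVP. Taking the step as a whole, the mean share of their change in bond order that the three forming and breaking bonds have made at the transition state of the isopropoxy member, 18%, is smaller than that at the transition state of the 4-cyanophenyl member, 24%. Now bond against bond. At the transition state of the 4-cyanophenyl member, C8-H4 is less advanced than C8-Si4, and at the transition state of the 4-cyanophenyl member, Si4-H4 is less advanced than C8-Si4. Si4-H4 and C8-H4 are about equally far along at the transition state of the 4-cyanophenyl member. Over to the isopropoxy member: at the transition state of the isopropoxy member, C8-H4 is less advanced than C8-Si4, and C8-Si4 is further along than Si4-H4 at the transition state of the isopropoxy member. At the transition state of the isopropoxy member, Si4-H4 and C8-H4 are about equally far along.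

How evenly the three bonds change is a separate question: the synchronicity at the transition state of the isopropoxy member, 0.66, is smaller than that at the transition state of the 4-cyanophenyl member, 0.72. As for position along the path, the transition state is early in both members. Where the step ends is the remaining number, and the reaction energy in electronic energy between the minima at the two ends of the path at ωB97M-V/def2-TZVP//B3LYP-D3(BJ)/def2-SVP in the gas phase for the 4-cyanophenyl member, -66.0 kcal/mol, is higher than that for the isopropoxy member, -69.3 kcal/mol.

And the C8-Si4 distance at the transition state, how does it go with the barrier in this pair?

In this pair the lower barrier in electronic energy above the complex of the two partners at ωB97M-V/def2-TZVP//B3LYP-D3(BJ)/def2-SVP in the gas phase goes with the longer C8-Si4 distance at the transition state.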